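Which number am I meant to take as "the barrier" of the step `COC(=O)[C@@H]1C[C@@H:7]2[CH:1]=[N:2][C@@:4]1(C)[N:9]=[N:8]2>>COC(=O)[C@@H]1C[CH:7]=[CH:1][N:2]=[C:4]1C.[N:8]#[N:9]`?

Let us start with the drawing. C4 carries a methyl group and is bonded to N2, N9 and the ring carbon that bears the ester group. C7 carries a hydrogen and is bonded to C1, N8 and the ring methylene. C1 and N2 share a double bond, and so do N8 and N9. Going across the arrow, C4-N9 and N8-C7 break, C1-N2 drops to a single bond, C4-N2 and C7-C1 each rise to a double bond, and N8 and N9 leave as dinitrogen.

The step drawn here, read from left to right, is a retro-Diels-Alder loss of dinitrogen from the bicyclic adduct of an azine and an alkene.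

From the structures one would expect the nitrogen bridge to leave readily. The forecaster reasoned that the transition state would already enjoy much of the stabilisation of the nitrogen-nitrogen triple bond. It reasoned that the ring left behind would become conjugated. The forecaster expected the reaction to run downhill, since forming dinitrogen and a conjugated ring should more than repay the two carbon-nitrogen single bonds.

Now to your question. Every number below belongs to one saddle point, and the choice lies in what you count and from where. Here is the convention for what follows: the level is ωB97M-V/def2-TZVP//B3LYP-D3(BJ)/def2-SVP in the gas phase and the energies are given in electronic energy, unless something else is named; a barrier is counted from the reactant at its lowest located minimum.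

The calculation places the saddle point at a barrier of 10.7 kcal/mol in electronic energy above the reactant at its lowest located minimum at ωB97M-V/def2-TZVP//B3LYP-D3(BJ)/def2-SVP in the gas phase. Concerning its height, the blind forecast of 22.0 kcal/mol for the barrier in electronic energy above the reactant at its lowest located minimum at ωB97M-V/def2-TZVP//B3LYP-D3(BJ)/def2-SVP in the gas phase lies 11.3 kcal/mol over the calculated value.

Now we go through the kinds of energy in turn. The zero-point term gives a barrier of 8.9 kcal/mol in electronic energy with zero-point energy above the reactant at its lowest located minimum at ωB97M-V/def2-TZVP//B3LYP-D3(BJ)/def2-SVP in the gas phase. Next comes a barrier of 9.2 kcal/mol in enthalpy above the reactant at its lowest located minimum at ωB97M-V/def2-TZVP//B3LYP-D3(BJ)/def2-SVP in the gas phase.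

The free energy of activation is the difference in free energy between the saddle point and the reactant, the quantity that enters the rate of a step. Here the computed value is a barrier of 8.4 kcal/mol in free energy (harmonic, 1 atm) above the reactant at its lowest located minimum at ωB97M-V/def2-TZVP//B3LYP-D3(BJ)/def2-SVP in the gas phase. With the low modes treated after Grimme, the step has a barrier of 8.5 kcal/mol in free energy (low modes after Grimme, 1 atm) above the reactant at its lowest located minimum at ωB97M-V/def2-TZVP//B3LYP-D3(BJ)/def2-SVP in the gas phase.

The standard state comes next. The harmonic treatment gives a barrier of 8.4 kcal/mol in free energy (harmonic, 1 M) above the reactant at its lowest located minimum at ωB97M-V/def2-TZVP//B3LYP-D3(BJ)/def2-SVP in the gas phase. The Grimme treatment on that state gives a barrier of 8.5 kcal/mol in free energy (low modes after Grimme, 1 M) above the reactant at its lowest located minimum at ωB97M-V/def2-TZVP//B3LYP-D3(BJ)/def2-SVP in the gas phase.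

Back in electronic energy, the minimum at the reactant end of the path is a starting point of its own, with a barrier of 10.7 kcal/mol in electronic energy above the minimum at the reactant end of the path at ωB97M-V/def2-TZVP//B3LYP-D3(BJ)/def2-SVP in the gas phase.

That leaves the two sides of the arrow, for which the calculation finds a reaction energy of -34.6 kcal/mol in electronic energy between the separate, relaxed molecules of the two sides at ωB97M-V/def2-TZVP//B3LYP-D3(BJ)/def2-SVP in the gas phase. The blind forecast of -42.0 kcal/mol for the reaction energy in electronic energy between the separate, relaxed molecules of the two sides at ωB97M-V/def2-TZVP//B3LYP-D3(BJ)/def2-SVP in the gas phase lies 7.4 kcal/mol under the calculated value.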